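`N(CCCc1ccccc1)c1c[n:8]cc(C(=O)N)n1.[CH2:1](C=C)[Br:6]`

Let us put the two bonds on the board, N8-C1 and C1-Br6, in `N(CCCc1ccccc1)c1c[n:8]cc(C(=O)N)n1.[CH2:1](C=C)[Br:6]>>C([CH2:1][n+:8]1cc(nc(C(N)=O)c1)NCCCc1ccccc1)=C.[Br-:6]`. N8-C1 forms and C1-Br6 breaks. As drawn, the step is a halide displacement at carbon by a pyridine-type ring nitrogen. The substrate is a six-membered ring with two ring nitrogens, an amide group on one carbon and an amine chain ending in a phenyl ring on another. In the allyl bromide, C1 is the methylene carbon that bears Br6. In the product N8 carries a formal positive charge and Br6 stands alone as bromide, so two neutral molecules on the left give a cation and an anion on the right.

How high is the barrier for this step? And when a colleague quotes that barrier, which kind of energy is meant, and counted from what?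

We fix our terms: gas-phase electronic energy is meant, counted from the isolated molecules, save where noted. Energies and structures come from the neural network potential OrbMol v2. For this saddle point the computation shows a 27.2 kcal/mol barrier, in electronic energy, above the separated molecules. The path was followed from one starting conformer.

Now the kind of energy. Our board holds one further kind, free energy with the low modes treated after Grimme. That treatment places each vibration between an oscillator and a free rotor, and the softer the vibration, the closer to the rotor. The barrier from the separated molecules rises by 13.9 kcal/mol once free energy (low modes after Grimme, at 298 K and 1 atm) replaces electronic energy. The saddle point then stands at a 41.1 kcal/mol barrier, in free energy, above the separate molecules.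

Now the zero of the count. Two partners offer us two zeros, the separated molecules and the pair that they form. From the two partners' complex the electronic barrier is 4.2 kcal/mol higher than from the separated molecules. Beside our opening number we write a 31.4 kcal/mol barrier, in electronic energy, above the two partners' complex. The last entry on the board is a 33.7 kcal/mol barrier, in free energy, above the partners' complex. The potential was trained to match ωB97M-V/def2-TZVPD.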